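How high is the barrier of the step `c1ccc(O[C:8]2=[CH:6][C@@H:4]3CC[C@H:1]2[C:9]3=[O:2])cc1>>[O+:2]#[C-:9].c1ccc(O[C:8]2=[CH:1]CC[CH:4]=[CH:6]2)cc1`, and how far does that barrier differ from one calculation to the next?

Two bonds have to break, C4-C9 and C1-C9, and no bond has to form between atoms that start apart: every other change is a change of order between atoms already joined. C4-C6 rises to a double bond, C8-C1 rises to a double bond, C6-C8 drops to a single bond, and C9-O2 passes from the double bond of a ketone to the triple bond of carbon monoxide.

The reactant is a bicycle, and C1 and C4 are its two bridgeheads. Three bridges join them. One is C9 alone, which bears O2 as a ketone. One is the pair C8 and C6, joined by a double bond. One is a chain of two methylene groups. C8 carries a phenoxy group, attached through its oxygen, and C6 carries one hydrogen. The bridge of C9 closes two five-membered rings, and the six-membered ring holds C1, C8, C6, C4 and the two methylene carbons.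

Take C9 and O2 away and that six-membered ring remains, with C1 and C4 each short of one bond. Their ring neighbours supply it: C4 pairs with C6, and C1 pairs with C8. Read around the ring, the double bond between C6 and C8 gives way to the two double bonds on either side of it, so the ring comes out as a conjugated cyclohexadiene. The phenoxy group stays on C8, now an inner carbon of the diene, and the two methylene groups still link C1 to C4. No atom of the phenyl ring bears a label. C9 and O2 leave as one molecule, drawn with a formal minus on carbon and a formal plus on oxygen. One molecule goes in and two come out, and what remains to ask is the height of the saddle point between these two ends of the path.

Each number in a solvent rests on single points at the gas-phase geometries, in electronic energy at B3LYP-D3(BJ)/def2-SVP, and is set against the gas phase; the barrier is counted from the minimum at the reactant end of the path; up to 0.5 kcal/mol counts as about the same. The calculation gives this step a barrier of 32.6 kcal/mol in the gas phase. In the conductor-like model acetonitrile raises the barrier by 1.7 kcal/mol and toluene raises it by 1.0 kcal/mol. In SMD acetonitrile raises the barrier by 2.8 kcal/mol and toluene raises it by 2.0 kcal/mol. Between the conductor-like model and SMD the barrier differs most for acetonitrile: by 1.1 kcal/mol, SMD's being the higher. The charges are IAO charges. The labelled atoms are, as drawn, the bridgeheads C1 and C4, the ring alkene carbons C6 and C8, and the ketone atoms C9 and O2; at them C4-C9 and C1-C9 break, C4-C6 and C8-C1 rise to double bonds, C6-C8 drops to a single bond, and C9-O2 passes from a double to a triple bond. At the transition state the labelled atoms bear 0.44 e less charge, signs aside, than at the reactant end of the path. Of every 100 steps computed alike whose labelled atoms bear over 0.10 e less charge, signs aside, at the transition state, acetonitrile in the conductor-like model lowers the barrier in 31, leaves it about the same in 36 and raises it in 33: this step is one of the 33 with the higher barrier; in SMD acetonitrile raises this step's barrier.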